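`C[C@@H]1C[C@:3]2(C)[N:5]=[N:7][C@H:8]1[N:4]=[N:2]2>>C[C@@H]1C[C:3](C)=[N:5][N:7]=[CH:8]1.[N:4]#[N:2]`

`C[C@:3]12C[C@H](C(F)(F)F)[C@H:8]([N:7]=[N:5]1)[N:4]=[N:2]2>>C[C:3]1=[N:5][N:7]=[CH:8][C@@H](C(F)(F)F)C1.[N:4]#[N:2]`

One class holds both reactions shown: taken from left to right as drawn, either one is a retro-Diels-Alder loss of dinitrogen from the bridged adduct of an azine and an alkene or allene.

The single change between the two structures is one group: a methyl group in the methyl member, a trifluoromethyl group in the trifluoromethyl member. On the left-hand side of each reaction stands one bridged bicyclic molecule. Its bridgeheads are C3 and C8, joined by three bridges: N5 and N7, N2 and N4, and two carbons. On the right-hand side of each reaction stand two molecules, dinitrogen and a compound with one six-membered ring. N2 and N4 make up the dinitrogen, and the ring holds C3, N5, N7, C8 and the two carbons of the third bridge. The bond changes are the same in both members. C3-N2 is lost and N4-C8 is lost. C3-N5 rises to a double bond, C8-N7 rises to a double bond, and N7-N5 drops to a single bond. N2-N4, drawn double on the left-hand side, is the triple bond of dinitrogen on the right-hand side. The changed group stands on no atom whose bonds change. On both sides it sits on the ring carbon next to C8. A methylene carbon lies between that ring carbon and C3.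

At neither level is a structure relaxed again: reactants and products stand as optimised at B3LYP-D3(BJ)/def2-SVP; either member's reaction energy is a difference between the separate, relaxed molecules of the two sides: right-hand side less left-hand side; reaction energies are ranked with their signs, the more negative being the lower, and not ranked at 1.0 kcal/mol or less apart; only the level changes; the reaction energies stay electronic and in the gas phase.

At B3LYP/def2-SVP the reaction energy of the methyl member is -37.7 kcal/mol and that of the trifluoromethyl member -39.6 kcal/mol; the difference comes to 1.9 kcal/mol, and the lower value belongs to the trifluoromethyl member.

For the reaction energy at B3LYP-D3(BJ)/def2-SVP the calculation returns -32.2 kcal/mol for the methyl member and -34.1 kcal/mol for the trifluoromethyl member: the trifluoromethyl member is lower in reaction energy by 1.9 kcal/mol.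

Run the trifluoromethyl member's reaction forwards and the methyl member's backwards, on paper: the energy of that exchange is the trifluoromethyl member's reaction energy less the methyl member's.

The shifts from B3LYP/def2-SVP to B3LYP-D3(BJ)/def2-SVP are +5.5 kcal/mol (the methyl member) and +5.5 kcal/mol (the trifluoromethyl member): the difference stays at -1.9 kcal/mol, the same to the tenth.

The count for this class covers 416 pairs built from 385 reactions: a pair's difference changes by a median of 0.3 kcal/mol, against 5.3 kcal/mol for a reaction energy alone, both as sizes; in eight pairs out of ten the change is 0.6 kcal/mol or less; a lower member is named at B3LYP/def2-SVP in 199 pairs; at B3LYP-D3(BJ)/def2-SVP that member stays lower in 170, gives way in none, and the call is too close in 29; this pair is one of the pairs counted for the class.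

For a pair of the class that was not counted, take the difference at B3LYP-D3(BJ)/def2-SVP to be its value at B3LYP/def2-SVP: within 0.6 kcal/mol of that value eight times out of ten; the lower member stays the lower in 170 of 199 pairs that can be ranked; one reaction energy alone shifts by 5.3 kcal/mol in the median, at least double the 0.3 kcal/mol of a difference; the counts compare one setting with the other and give no verdict on either level.

The rule holds exactly here: the difference is the same to the tenth at both settings; the ranking is the same both times: the trifluoromethyl member lies lower at B3LYP/def2-SVP and at B3LYP-D3(BJ)/def2-SVP.

How often such an estimate holds was counted on some computed cases of the class; for further cases it may hold less often.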